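`COC(=O)[C:8]#[N+:7][N-:2]C.C[C:3]#[C:6]Br`

Student: When the dipole and the bromoalkyne close to the pyrazole, where on the path does the top of the hill lie, and what are the two new bonds doing there?

Tutor: Look at the ring of atoms in which the bonds change. It has five members: N2, N7 and C8 from the dipole `COC(=O)[C:8]#[N+:7][N-:2]C`, and C3 and C6 from the alkyne `C[C:3]#[C:6]Br`. In the dipole, N2 carries a methyl group and the formal negative charge, N7 carries the formal positive charge, and C8 carries the ester group. In the alkyne, C3 carries a methyl group and C6 carries the bromine atom. The product is `COC(=O)[c:8]1[n:7][n:2](C)[c:6](Br)[c:3]1C`, a ring of five atoms as drawn.

Now read off what must happen. C8-C3 forms, and N2-C6 forms. These two new bonds join the ends of the dipole to the two alkyne carbons. Inside the dipole, C8-N7 is drawn as a triple bond at the start, and in the alkyne C3-C6 is drawn as a triple bond too; neither is triple in the product ring.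

That leaves three questions. How long are the two new contacts at the start of the stretch in which the bonds change? Where in that stretch does the transition state lie? And which of the two new bonds has come further there?

Two conventions are needed for what comes next. For the energies, barriers are counted from the complex of the two partners; unless something else is named they are given in electronic energy, in the gas phase, at B3LYP-D3(BJ)/def2-SVP. For the bonding, the charges are IAO charges and the bond orders are of Wiberg's kind, in the IAO basis.

Begin at the reactant end and look at the two gaps between the partners, from C8 to C3 and from N2 to C6. In the calculation, 1% into the stretch of the path in which the bonds change, the electronic energy at B3LYP-D3(BJ)/def2-SVP in the gas phase stands at 8.9 kcal/mol above the complex of the two partners; C8-C3 is 2.63 Å long (bond order 0.07), N2-C6 is 2.62 Å long (0.06).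

The next thing to look for is the top of the hill. On the computed path, the transition state comes at 21% of the stretch of the path in which the bonds change. As a verdict on its position, judged by how far the bond changes have come, the transition state is early. As for the two new bonds, at the transition state, C8-C3 and N2-C6 are about equally far along. The height of the saddle point comes out as a barrier in electronic energy above the complex of the two partners at B3LYP-D3(BJ)/def2-SVP in the gas phase that comes to 11.7 kcal/mol. A single-point energy on the same geometry yields a barrier in electronic energy above the complex of the two partners at ωB97M-V/def2-TZVP//B3LYP-D3(BJ)/def2-SVP in the gas phase that comes to 13.3 kcal/mol.

Does anything interrupt the way from the saddle point to the product? According to the computed profile, the path has a single stage.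

Now move on toward the product end and look again at the same two distances and their bond orders, and at the energy relative to the starting complex. There, 76% into the stretch of the path in which the bonds change, the electronic energy at B3LYP-D3(BJ)/def2-SVP in the gas phase stands at 43.4 kcal/mol below the complex of the two partners; C8-C3 is 1.69 Å long (bond order 0.98), N2-C6 is 1.77 Å long (0.86).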